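`O=c1o[cH:1][cH:5][cH:7][c:9]1F.C[C:2]#[C:8]c1ccccc1>>C[C:2]1=[C:8](c2ccccc2)[C@@H:1]2OC(=O)[C@@:9]1(F)[CH:7]=[CH:5]2`

`O=c1o[cH:1][cH:5][cH:7][c:9]1F.CS[C:8]#[C:2]C>>CS[C:8]1=[C:2](C)[C@:9]2(F)C(=O)O[C@H:1]1[CH:5]=[CH:7]2`

The pair shown is made of two reactions of a single class: from left to right as drawn, a Diels-Alder reaction of a 2-pyrone with an alkyne each time.

One swap separates the two: the group on C8 is a phenyl ring in the phenyl member and a methylthio group, bound through sulfur, in the methylthio member. Left-hand side, both members: the fluorinated pyrone, a six-membered ring with the ring oxygen between the carbonyl carbon and C1, then C5, C7 and C9 in turn, the fluorine on C9, beside the carbonyl carbon. Its partner is the alkyne with C2 and C8 at the triple bond and a methyl group on C2. Right-hand side, both members: a bridged adduct. Two bonds are new there, C9-C2 and C1-C8, and no pair of bonded atoms comes apart. A new six-membered carbon ring runs C1, C8, C2, C9, C7, C5, and the ring oxygen and carbonyl carbon now form a bridge from C1 to C9. C2-C8 is a double bond on the right. C7-C5 rises to a double bond. C9-C7 and C5-C1 each drop to a single bond. Now the changed group. On the left it sits on C8, an alkyne carbon and one of the atoms whose bonds change. On the right it sits on C8 again, now a ring alkene carbon and one end of the new bond C1-C8.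

For both members the reaction energy is taken between the separate, relaxed molecules of the two sides, right-hand side less left-hand side; only the level changes; the reaction energies stay electronic and in the gas phase; which member has the lower, that is the more negative, reaction energy is said only for differences above 1.0 kcal/mol; reactants and products keep the structures optimised at B3LYP-D3(BJ)/def2-SVP, at whichever level their energy is computed.

The reaction energies at M06-2X/def2-TZVP are -33.9 kcal/mol (the phenyl member) and -35.5 kcal/mol (the methylthio member); the difference comes to 1.6 kcal/mol, and the lower value belongs to the methylthio member.

At ωB97M-V/def2-TZVP the reaction energy of the phenyl member is -39.7 kcal/mol and that of the methylthio member -41.3 kcal/mol, so that the methylthio member lies 1.6 kcal/mol lower.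

The difference, the methylthio member's reaction energy less the phenyl member's, is itself a reaction energy: that of a formal exchange, the methylthio member's reaction run forwards and the phenyl member's run backwards.

The shifts from M06-2X/def2-TZVP to ωB97M-V/def2-TZVP are -5.8 kcal/mol (the phenyl member) and -5.8 kcal/mol (the methylthio member): the difference stays at -1.6 kcal/mol, the same to the tenth.

In this class, where 533 pairs of 315 reactions are counted, a reaction energy shifts by 4.8 kcal/mol in the median, a difference by 0.5 kcal/mol (sizes only); eight in ten differences change by 0.8 kcal/mol at most; for the 421 pairs that can be ranked at M06-2X/def2-TZVP, the ranking at ωB97M-V/def2-TZVP is the same in 389, reversed in none and too close to call in 32; that count includes this pair.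

If a further pair from the class is to be judged, the difference at ωB97M-V/def2-TZVP can be put equal to the one at M06-2X/def2-TZVP, a rule that is off by 0.8 kcal/mol or less eight times out of ten; in 389 of the 421 ranked pairs the lower member stays the same; one reaction energy alone shifts by 4.8 kcal/mol in the median, at least double the 0.5 kcal/mol of a difference; what is measured is the change of level, not the error of either level.

The rule holds exactly here: the difference is the same to the tenth at both settings; the methylthio member stays the lower member, at M06-2X/def2-TZVP and at ωB97M-V/def2-TZVP.

How often such an estimate holds was counted on some computed cases of the class; for further cases it may hold less often.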